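How high is the barrier when this nitrile imine meets the alkyne, and where on the path does its transition state lie?

Good question, and the drawing is the place to start: `COc1ccc([C:5]#[N+:1][N-:8]C)cc1.CS[C:6]#[CH:4]>>COc1ccc(-[c:5]2[n:1][n:8](C)[c:6](SC)[cH:4]2)cc1`. In the left-hand molecule, C5 carries a benzene ring with a methoxy group at the para position, and N8 carries a methyl group. N1 stands between C5 and N8, bearing the formal positive charge, while N8 bears the formal negative charge. In the alkyne, C6 carries a methylthio group and C4 carries a hydrogen, and a triple bond joins C6 and C4. C5 and N1 are also drawn with a triple bond.

Now compare the two sides of the arrow. C5-C4 forms and N8-C6 forms. So the carbon bearing the aryl ring joins the carbon bearing the hydrogen, and the nitrogen bearing the methyl group joins the carbon bearing the methylthio group. The molecule on the right holds a five-membered ring with its two nitrogens next to each other.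

The step drawn here, read from left to right, is a 1,3-dipolar cycloaddition of a nitrile imine to an alkyne.

That much anyone can read from the structures. The rest takes a calculation, so let me fix the terms. Unless something else is named, an energy here is an electronic energy at B3LYP-D3(BJ)/def2-SVP in the gas phase, and a barrier is counted from the complex of the two partners. Bond orders are Wiberg bond orders in the IAO basis.

Keep your eye on the atom pairs C5 with C4 and N8 with C6, which share the new bonds. 1% into the stretch of the path in which the bonds change, the electronic energy at B3LYP-D3(BJ)/def2-SVP in the gas phase stands at 4.1 kcal/mol above the complex of the two partners; C5-C4 is 2.55 Å long (bond order 0.09), N8-C6 is 2.71 Å long (0.07).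

Where does the transition state lie? The transition state lies at 19% of the stretch of the path in which the bonds change.

How high is that barrier? The calculation gives the path a barrier of 5.7 kcal/mol in electronic energy above the complex of the two partners at B3LYP-D3(BJ)/def2-SVP in the gas phase. Beside it stands a barrier of 8.0 kcal/mol in electronic energy above the complex of the two partners at ωB97M-V/def2-TZVP//B3LYP-D3(BJ)/def2-SVP in the gas phase.

And how far have the bond changes come there? Judged by how far the bond changes have come at the transition state, 14% on average (under 40% early, over 60% late), the transition state is early; the per cent of the stretch says where it lies on the way, which is another measure.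

Along the path the bonds change in one stage.

Now look again at the new bonds C5-C4 and N8-C6. 99% into the stretch of the path in which the bonds change, the electronic energy at B3LYP-D3(BJ)/def2-SVP in the gas phase stands at 82.7 kcal/mol below the complex of the two partners; C5-C4 is 1.46 Å long (bond order 1.23), N8-C6 is 1.43 Å long (1.16).

The point at 99% of that stretch is not the path's end: its energy stands 24.0 kcal/mol above the minimum at the product end of the path. The step has a reaction energy in electronic energy between the minima at the two ends of the path at B3LYP-D3(BJ)/def2-SVP in the gas phase that comes to -106.7 kcal/mol.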